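`C/[N+:7]([CH2-:1])=[CH:2]/C#N.C[CH:4]=[CH2:5]`

Both reactions start from the same three-atom partner, `C/[N+:7]([CH2-:1])=[CH:2]/C#N`, in which C1 is a methylene end with a formal negative charge, N7 carries a methyl group and the formal positive charge, and C2 bears the cyano group. In both, it meets a terminal alkene at C4 and C5. The new bonds are C2-C4 and C1-C5, and the product as drawn is a five-membered ring that contains the nitrogen. Both transition states are exo.

What is changed is the group on C4. In the methyl member the alkene is `C[CH:4]=[CH2:5]`, in the tert-butyl member it is `CC(C)(C)[CH:4]=[CH2:5]`. The varied group stands directly on an atom that gains a bond, and in the product it is the neighbour of the cyano-bearing C2: `C[C@H]1CCN(C)[C@H]1C#N` and `CN1CC[C@@H](C(C)(C)C)[C@H]1C#N`.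

What does this exchange do to the barrier? For everything that comes now, energies are given in electronic energy at ωB97M-V/def2-TZVP//B3LYP-D3(BJ)/def2-SVP in the gas phase, unless something else is named, and a barrier is counted from the separated molecules. The calculation finds that from the methyl member to the tert-butyl member the barrier in electronic energy above the separated molecules at ωB97M-V/def2-TZVP//B3LYP-D3(BJ)/def2-SVP in the gas phase goes up by 2.5 kcal/mol, from 3.4 kcal/mol to 5.9 kcal/mol.

Where on the way from reactants to ring does each saddle point lie? For the words on bonds and charges, bond orders are Wiberg bond orders in the IAO basis and charges are IAO charges, at B3LYP-D3(BJ)/def2-SVP. By that measure, the transition state is early in both members.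

The group stands on C4. The bond to ask about next is C2-C4, then its partner C1-C5, and with them the charges on the four carbon atoms that join. How far have the forming bonds come, how evenly do they change, and what charge sits on each reacting carbon? Set side by side, the two members are about the same in the mean share of their change in bond order that the two forming bonds have made, the charge on C2, the charge on C1, the charge on C4, the charge on C5 and the synchronicity, all at the transition state.

Where does the step end for each alkene? In the computed energies of the rings, the reaction energy in electronic energy between the separate, relaxed molecules of the two sides at ωB97M-V/def2-TZVP//B3LYP-D3(BJ)/def2-SVP in the gas phase for the methyl member, -62.6 kcal/mol, and that for the tert-butyl member, -62.5 kcal/mol, are about the same.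

One question is left: what do the barriers look like with the method that supplied the geometries? There, the barrier in electronic energy above the separated molecules at B3LYP-D3(BJ)/def2-SVP in the gas phase for the tert-butyl member, 1.9 kcal/mol, is higher than that for the methyl member, -0.1 kcal/mol.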